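Study notes on one step, so I can find my way back to it later: `C[C@@H:2](Cc1ccccc1)[C:6](=O)[CH:9]=[N+:8]=[N-:1]>>C[C@@H:2](Cc1ccccc1)[CH:9]=[C:6]=O.[N:8]#[N:1]`.

The forecaster thought that C2 would slide from C6 to C9 as dinitrogen left. As drawn, from left to right, this step is a Wolff rearrangement.

Reading the drawing before anything else: C2 bears a methyl group and a benzyl group and is bonded to C6, the carbonyl carbon. C9 bears one hydrogen and is bonded to N8, with N1 on the end. As drawn, C2-C9 forms, while C2-C6 and C9-N8 break. The products are a ketene and free dinitrogen.

The forecaster reasoned that C2 should migrate readily. Its two alkyl substituents were expected to stabilise the partial positive character at the migrating carbon. The forecaster mistakenly thought that the carbonyl oxygen should help by accepting electron density as C6 lost its bond to C2; in such a shift C2 takes the bonding pair with it, and the oxygen acts as a donor to C6. The forecaster assumed that the hydrogen on C9 would add neither help nor resistance at the receiving end. The forecaster reasoned that losing dinitrogen would release a great deal of energy, and it reasoned that this would ease the barrier. From those points it guessed a figure for the barrier.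

For the saddle point, C9-N8 should be well along. The forecaster expected C2-C9 and C2-C6 to be only partway along. The forecaster concluded that the transition state would be central overall.

Now the calculation, energies before geometry. The level is ωB97M-V/def2-TZVP//B3LYP-D3(BJ)/def2-SVP in the gas phase and the energies are given in enthalpy, unless something else is named; a barrier is counted from the minimum at the reactant end of the path. Across the whole step the calculation has a -34.5 kcal/mol reaction energy in enthalpy between the minima at the two ends of the path at ωB97M-V/def2-TZVP//B3LYP-D3(BJ)/def2-SVP in the gas phase. The saddle point between the two ends carries a single imaginary frequency of 306i cm-1.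

Next, the climb to it. Keeping the structures of the saddle point and of the minima on both sides as B3LYP-D3(BJ)/def2-SVP gave them, the barrier in enthalpy above the minimum at the reactant end of the path in the gas phase is 38.8 kcal/mol at B3LYP-D3(BJ)/def2-SVP, 36.3 kcal/mol at B3LYP/6-31G(d), 33.3 kcal/mol at M06-2X/6-311+G(d,p), 43.5 kcal/mol at PBE0-D3(BJ)/def2-SVP and 30.4 kcal/mol at ωB97M-V/def2-TZVP. The blind forecast of 28.0 kcal/mol for the barrier in enthalpy above the minimum at the reactant end of the path at ωB97M-V/def2-TZVP//B3LYP-D3(BJ)/def2-SVP in the gas phase came out 2.4 kcal/mol too low.

Geometry and bonding are next, and one convention goes down here for later. By bond order is meant the Wiberg bond order in the IAO basis, by charge the IAO charge, at B3LYP-D3(BJ)/def2-SVP. Start with the bond to nitrogen: the optimised reactant has C9-N8 at 1.31 Å at the reactant end of the path, and the saddle point has C9-N8 at 2.10 Å at the transition state. The forecast of 1.90 Å for C9-N8 came out 0.20 Å too short.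

Then the new carbon-carbon bond, read from the far side of the path: the product has C2-C9 at 1.52 Å at the product end of the path, and the saddle point has C2-C9 at 2.24 Å at the transition state. The forecast of 2.05 Å for C2-C9 came out 0.19 Å too short.

The bond that C2 leaves goes from C2-C6 at 1.53 Å at the reactant end of the path to C2-C6 at 1.61 Å at the transition state.

What does the imaginary mode move? Of the stretching of the three forming and breaking bonds in the imaginary mode, C9-N8 makes up 80%, and of the stretching of the three forming and breaking bonds in the imaginary mode, C2-C9 makes up 18%. Along the path the bonds change in one stage.

On the nitrogen side, the reactant has a charge of 0.26 e on N8 at the reactant end of the path, and the saddle point has a charge of 0.03 e on N8 at the transition state. For the carbon it departs from, the reactant has a charge of -0.29 e on C9 at the reactant end of the path, and the saddle point has a charge of -0.24 e on C9 at the transition state.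

Bond orders at the saddle point come as a set: a bond order of 0.17 for C2-C9, a bond order of 0.77 for C2-C6 and a bond order of 0.26 for C9-N8. I also note a bond order of 1.41 for C6-C9 and a bond order of 2.90 for N8-N1.

How far has each bond come? C9-N8 stands at 81% of its change in bond order. C2-C9 stands at 17% of its change in bond order, and C2-C6 stands at 18% of its change in bond order. The three forming and breaking bonds have made 39% of their change in bond order on average. The blind forecast that the transition state would be central does not hold: this is an early transition state.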